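Of the two new carbon-carbon bonds in this ring, which one comes into being ahead of the other? Start from the drawing: `O=[C:1]=[C:7](F)F.COC(=O)CC[C:2]#[CH:8]>>COC(=O)CC[C:2]1=[CH:8][C:1](=O)[C:7]1(F)F`. The step drawn here, read from left to right, is a [2+2] cycloaddition of a ketene with an alkyne to a cyclobutenone. Partner A is `O=[C:1]=[C:7](F)F`, which bears C1 and C7, and partner B is `[CH:8]#[C:2]CCC(=O)OC`, which bears C2 and C8.

What has to change? Two bonds form. C7-C2 joins the carbon bearing the two fluorines to the alkyne carbon that carries the chain with the ester group. C1-C8 joins the carbonyl carbon to the alkyne carbon that carries hydrogen. C7-C1 drops to a single bond, and C8-C2 goes from a triple to a double bond. The product is a four-membered ring, with a ketone and a carbon bearing two fluorines side by side.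

How close are the reacting carbons at the saddle point? The optimised structure has lengths of 2.83 Å for C7-C2 and 1.97 Å for C1-C8 at the transition state. For scale, the finished ring has C7-C2 at 1.52 Å at the product end of the path and C1-C8 at 1.49 Å.

By bond order is meant the Wiberg bond order in the IAO basis, by charge the IAO charge, at B3LYP-D3(BJ)/def2-SVP. With that settled, how far has each new bond come? The saddle point carries a C1-C8 bond order of 0.35 at the transition state and a C7-C2 bond order of 0.07. Measured as progress, C1-C8 has made 33% of its change in bond order, while C7-C2 has made 7% of its change in bond order. Along the path C1-C8 changes before C7-C2. Does an intermediate lie on the way, then? The path runs in two stages through a single transition state, with no minimum between them. And where on the path does the saddle point lie? On average the two forming bonds stand at 20% of their change in bond order at the transition state, and the transition state is early.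

Which partner supplies electrons? Partner B has given up 0.23 e of charge at the transition state, and partner A has taken up 0.23 e of charge at the transition state. On the orbital side, the gap from the HOMO of partner B to the LUMO of partner A at B3LYP-D3(BJ)/def2-SVP, 4.6 eV, is smaller than the gap from the HOMO of partner A to the LUMO of partner B at B3LYP-D3(BJ)/def2-SVP, 6.7 eV.

What remains is the question of cost, and that needs an energy scale: what follows is electronic energy at ωB97M-V/def2-TZVP on geometries from B3LYP-D3(BJ)/def2-SVP in the gas phase, with each barrier counted from the complex of the two partners, wherever nothing else is named. What does it take to bend each partner into shape? The electronic distortion energy of partner A at B3LYP-D3(BJ)/def2-SVP in the gas phase, 13.8 kcal/mol, is larger than that of partner B, 3.8 kcal/mol. And what acts between the bent partners? The calculation finds an electronic interaction energy of -18.1 kcal/mol between the two distorted partners at the transition state at B3LYP-D3(BJ)/def2-SVP in the gas phase.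

How high is the climb overall? The step has a barrier of 8.8 kcal/mol above the complex of the two partners, in electronic energy at ωB97M-V/def2-TZVP//B3LYP-D3(BJ)/def2-SVP in the gas phase. Where does it end? The path closes with a reaction energy of -70.8 kcal/mol between the minima at the two ends of the path, in electronic energy at ωB97M-V/def2-TZVP//B3LYP-D3(BJ)/def2-SVP in the gas phase.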